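In `[CH2:7]=[CH:1]OC(C)=O` the reacting atoms are the two alkene carbons: C1 carries an acetoxy group through its ester oxygen, and C7 is an unsubstituted methylene end. The partner `C[C:5](=[O:9])[O:2][OH:10]` is a peracid. Its terminal oxygen O10 bears H10 and is joined to O2, which in turn sits on the carbonyl carbon C5; the carbonyl oxygen O9 is the other oxygen neighbour of C5.

The products, `CC(=O)O[C@@H:1]1[CH2:7][O:10]1` and `C[C:5](=[O:2])[OH:9]`, show what the step must accomplish. O10 ends up bonded to both alkene carbons, so C7-O10 forms and C1-O10 forms, closing a three-membered ring in which C7-C1 drops to a single bond. The peroxide link O10-O2 breaks. The bond O10-H10 breaks as well, and H10-O9 forms on the former carbonyl oxygen. In the acid that departs, O2 is drawn as the carbonyl oxygen and O9 as the hydroxyl oxygen.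

One saddle point carries all of these changes. How high does it lie, and does that height depend on the method with which the energy of the same geometries is evaluated?

A convention is needed before any value is quoted: energies are given in electronic energy at ωB97M-V/def2-TZVP//B3LYP-D3(BJ)/def2-SVP in the gas phase, unless something else is named, and a barrier is counted from the separated molecules. Under this convention the oxygen transfer has a 24.3 kcal/mol barrier in electronic energy above the separated molecules at ωB97M-V/def2-TZVP//B3LYP-D3(BJ)/def2-SVP in the gas phase.

That value is one of four available for the same structures. Set side by side, with the saddle point and the minima on both sides kept as optimised at B3LYP-D3(BJ)/def2-SVP, the barrier in electronic energy above the separated molecules in the gas phase comes to 11.8 kcal/mol at B3LYP-D3(BJ)/def2-SVP, 10.6 kcal/mol at B3LYP-D3(BJ)/6-31G(d), 25.4 kcal/mol at M06-2X/6-31G(d) and 24.3 kcal/mol at ωB97M-V/def2-TZVP.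

Each alternative can also be referred to the method that produced the geometries. For the change of basis set alone, in electronic energy in the gas phase, the change from B3LYP-D3(BJ)/def2-SVP to B3LYP-D3(BJ)/6-31G(d)//B3LYP-D3(BJ)/def2-SVP lowers the barrier, counted from the separated molecules, by 1.2 kcal/mol. For the change of functional, in electronic energy in the gas phase, the change from B3LYP-D3(BJ)/def2-SVP to M06-2X/6-31G(d)//B3LYP-D3(BJ)/def2-SVP raises the barrier, counted from the separated molecules, by 13.7 kcal/mol.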